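`c1ccc([C:2]2=[C:4](C3CC3)[C:8](=[O:5])[C:7](=[O:6])[O:3]2)cc1`

A phenyl ring sits on C2 and a cyclopropyl ring sits on C4 in this step: `c1ccc([C:2]2=[C:4](C3CC3)[C:8](=[O:5])[C:7](=[O:6])[O:3]2)cc1>>[O+:6]#[C-:7].c1ccc([C:2](=[O:3])[C:4](C2CC2)=[C:8]=[O:5])cc1`. As drawn, from left to right, this step is a loss of carbon monoxide from a furan-2,3-dione to an alpha-oxoketene.

The reactant is built on a five-membered ring of O3, C2, C4, C8 and C7. C2 and C4 are joined by the one carbon-carbon double bond of the ring, and each of these two atoms carries one of the two substituents, with no hydrogen on either. C8 and C7 are neighbouring carbonyl carbons: C8 bears O5 and is bonded to C4, while C7 bears O6 and is bonded to the ring oxygen O3. O3 links C7 to C2. C7 is therefore held in the ring by two single bonds, O3-C7 and C7-C8, and both of these break in this step. C7 departs with O6 as carbon monoxide, `[C-:7]#[O+:6]`, drawn with a triple bond between the two atoms, a formal minus charge on C7 and a formal plus charge on O6.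

The other product, `[O:5]=[C:8]=[C:4]([C:2](=[O:3])c1ccccc1)C1CC1`, is an open chain. O3-C2 rises to a double bond, and C2 is now a ketone carbon bearing the phenyl ring and C4. C4-C2 drops to a single bond. C8-C4 rises to a double bond, and C8 now stands between two double bonds, one to C4 and one to O5, as the ketene carbon. C4 still bears the cyclopropyl ring, drawn intact.

Geometries from B3LYP-D3(BJ)/def2-SVP; on them electronic energies in the gas phase, barriers from the reactant at its lowest located minimum. The barrier of this step: 35.3 kcal/mol at B3LYP-D3(BJ)/def2-SVP; 33.1 kcal/mol at ωB97M-V/def2-TZVP; the move, -2.2 kcal/mol. In its class, 219 steps computed alike, the same change comes to -0.5 kcal/mol in the median and to between -2.4 kcal/mol and +0.3 kcal/mol in eight of ten: this step lies inside that span. A small median move, -0.5 kcal/mol: on a next step of this class computed alike allow for 1.9 kcal/mol around the barrier at B3LYP-D3(BJ)/def2-SVP with the median added: so near the sum came to the barrier at ωB97M-V/def2-TZVP in eight of ten or more of these steps. This step's own sum, 34.8 kcal/mol, misses its barrier at ωB97M-V/def2-TZVP by 1.7 kcal/mol: within the allowance.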